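Begin with what the forecaster could see, and what it could not. It had the two structures in front of it, the list of bonds that change, the level of theory, the medium and the question being asked. It had none of the calculated energies, none of the lengths and none of the bond orders. You stand in the same position for the moment. Look at the reaction as drawn: `[H]/[N:4]=[CH:7]/[CH:6]=[CH:8]/N.C[CH3:9]>>C[CH2:9][CH:8](N)/[CH:6]=[CH:7]\[NH2:4]`. Partner A is `C[CH3:9]`, which bears H9 and C9, and partner B is `[H]/[N:4]=[CH:7]/[CH:6]=[CH:8]/N`, which bears N4, C6, C7 and C8.

What can you read off these structures? Partner A is two carbons joined to each other, with their hydrogens and nothing else. In partner B, N4 is doubly bonded to C7, C7 is joined to C6, C6 is doubly bonded to C8, and C8 carries an amino group. Now follow the labels across the arrow. Two bonds form, C8-C9 and N4-H9. C9-H9 breaks. N4-C7 drops to a single bond, and so does C8-C6, while C6-C7 rises to a double bond. The reacting atoms H9, C9, C8, C6, C7 and N4 make up a ring of six atoms at the transition state.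

What does a mind do with that? The forecaster reasoned that partner A brings a strong and non-polar C9-H9 bond with no activation on its side. It thought N4 a reasonable acceptor for H9. It reasoned that some polarization should trim the barrier but could not overcome the cost of cleaving C9-H9. The forecaster concluded that this cost would govern the barrier.

And the shape of the saddle point? The forecaster pictured C9-H9 as clearly stretched there, with H9 in mid-transfer. It assumed that heavy-atom bonding would trail hydrogen motion, so C8-C9 should still be long. The forecaster judged the bond changes to be roughly midway and expected a central transition state.

Now you may open the calculation, and the energies need a convention: barriers are counted from the separated molecules; unless something else is named they are given in electronic energy, in the gas phase, at B3LYP-D3(BJ)/def2-SVP. How high is the climb? Three values exist for this one barrier, so take them one at a time. The first is a barrier in electronic energy above the separated molecules at M06-2X/def2-TZVP//B3LYP-D3(BJ)/def2-SVP in the gas phase that comes to 44.5 kcal/mol. The second is a barrier in electronic energy above the separated molecules at ωB97M-V/def2-TZVP//B3LYP-D3(BJ)/def2-SVP in the gas phase that comes to 45.5 kcal/mol. The third is a barrier in electronic energy above the separated molecules at B3LYP-D3(BJ)/def2-SVP in the gas phase that comes to 38.3 kcal/mol. The blind forecast of 52.0 kcal/mol for the barrier in electronic energy above the separated molecules at B3LYP-D3(BJ)/def2-SVP in the gas phase lies 13.7 kcal/mol over the calculated value.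

Where does the energy of that climb go? Look at the partners one by one, each bent into the shape it has at the saddle point. The electronic distortion energy of partner B at B3LYP-D3(BJ)/def2-SVP in the gas phase, 16.6 kcal/mol, is smaller than that of partner A, 51.4 kcal/mol. And what passes between them once they are in those shapes? The calculation assigns them an electronic interaction energy of -29.6 kcal/mol between the two distorted partners at the transition state at B3LYP-D3(BJ)/def2-SVP in the gas phase.

Next, the geometry, starting with the bond that breaks. Partner A enters with C9-H9 measuring 1.10 Å at the reactant end of the path. The optimised saddle point has C9-H9 measuring 1.60 Å at the transition state. The forecast of 1.40 Å for C9-H9 is 0.20 Å shorter than the calculated value.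

What about the other end of the transfer? The same saddle point has N4-H9 measuring 1.15 Å, and the path ends with N4-H9 measuring 1.01 Å at the product end of the path.

That leaves the new bond between the two carbons. The finished product contains C8-C9 measuring 1.55 Å. In the saddle-point structure you find C8-C9 measuring 2.47 Å at the transition state. The forecast of 2.15 Å for C8-C9 is 0.32 Å shorter than the calculated value.

Now a second measure of the same bonds. By bond order is meant the Wiberg bond order in the IAO basis, by charge the IAO charge. For the three bonds that form or break, the saddle point carries C8-C9 with a bond order of 0.30 at the transition state, N4-H9 with a bond order of 0.62 and C9-H9 with a bond order of 0.28. Around the rest of the ring, the structure has N4-C7 with a bond order of 1.39, C6-C7 with a bond order of 1.46 and C8-C6 with a bond order of 1.33.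

How far has each of the first three come? C9-H9 has covered 71% of the way to its product bond order, and N4-H9 has covered 68% of the way to its product bond order. C8-C9 has covered 31% of the way to its product bond order. On average the three forming and breaking bonds stand at 56% of their change in bond order. Where does that place the saddle point? The blind forecast that the transition state would be central holds: the saddle point is central.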